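In `N#CC[C:2]#[N+:1][S-:3]`, a linear chain of three atoms carries the reacting ends. S3, formally negative, is attached to N1, formally positive, and N1 is joined to C2 by a triple bond as drawn. C2 bears the cyanomethyl group, so a methylene unit separates C2 from the cyano group. In the partner `C[C:5](C)=[CH:9]c1ncco1`, C5 and C9 share a double bond. C5 carries two methyl groups and no hydrogen. C9 carries one hydrogen and the oxazole ring, attached through the ring carbon that lies between the ring oxygen and the ring nitrogen.

As drawn, the step reads `N#CC[C:2]#[N+:1][S-:3].C[C:5](C)=[CH:9]c1ncco1>>C[C:5]1(C)[S:3][N:1]=[C:2](CC#N)[C@H:9]1c1ncco1`. The step drawn here, read from left to right, is a 1,3-dipolar cycloaddition of a nitrile sulfide to an alkene.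

The two ends of the chain meet the two ends of the alkene: C2 goes to C9, and S3 goes to C5, the carbon with the two methyl groups. Two bonds form, C2-C9 and S3-C5. The product as drawn holds a new five-membered ring next to the oxazole ring. In that product, C2-N1 is drawn as a double bond and C9-C5 as a single bond. The cyanomethyl group remains on C2, the methyl groups on C5 and the oxazole ring on C9. The cyano group and the oxazole ring hold no atom of the bonds that change.

Three questions are open. How high is the barrier? Where on the path does the transition state lie? Do C2-C9 and S3-C5 change together or one after the other?

For the energies below, unless something else is named, an energy here is an electronic energy at B3LYP-D3(BJ)/def2-SVP in the gas phase, and a barrier is counted from the complex of the two partners. For the bonds, by bond order is meant the Wiberg bond order in the IAO basis, by charge the IAO charge.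

Two distances deserve attention along the path: the one between C2 and C9, and the one between S3 and C5. On the reactant side, at 3% of the stretch of the path in which the bonds change the electronic energy at B3LYP-D3(BJ)/def2-SVP in the gas phase is 8.0 kcal/mol above the complex of the two partners, with C2-C9 at 2.66 Å (bond order 0.04), S3-C5 at 2.95 Å (0.07).

The next place to look is the saddle point. The transition state lies at 37% of the stretch of the path in which the bonds change. Judged by how far the bond changes have come, the transition state is early. The reaction has a 14.4 kcal/mol barrier in electronic energy above the complex of the two partners at B3LYP-D3(BJ)/def2-SVP in the gas phase. A second evaluation places beside it a 16.4 kcal/mol barrier in electronic energy above the complex of the two partners at ωB97M-V/def2-TZVP//B3LYP-D3(BJ)/def2-SVP in the gas phase.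

That leaves the two new bonds, compared with each other. S3-C5 and C2-C9 are about equally far along at the transition state. Along the path the bonds change in one stage. Each bond has its own midpoint on the path: C2-C9 reaches half of its change at 50% of the stretch of the path in which the bonds change, and S3-C5 reaches half of its change at 51% of that stretch.

The atoms at that place are worth a second look. Back at the two distances, at 50% of the stretch of the path in which the bonds change the electronic energy at B3LYP-D3(BJ)/def2-SVP in the gas phase is 12.3 kcal/mol above the complex of the two partners, with C2-C9 at 2.07 Å (bond order 0.48), S3-C5 at 2.56 Å (0.46).

Energetically, at 50% of that stretch the path is not yet at its end: the energy there lies 42.5 kcal/mol above the minimum at the product end of the path. The step has a reaction energy of -30.2 kcal/mol in electronic energy between the minima at the two ends of the path at B3LYP-D3(BJ)/def2-SVP in the gas phase. This step's reaction energy is better taken from ωB97M-V/def2-TZVP, which on the same geometries gives -42.9 kcal/mol.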